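`Cl[C:5]1=[CH:7]CC[CH:4]=[CH:9]1.[CH2:1]=[O:3]>>Cl[C:5]1=[CH:9][C@@H:4]2CC[C@H:7]1[O:3][CH2:1]2`

`C[C:5]1=[CH:7]CC[CH:4]=[CH:9]1.[CH2:1]=[O:3]>>C[C:5]1=[CH:9][C@@H:4]2CC[C@H:7]1[O:3][CH2:1]2`

As drawn, from left to right, either reaction is a hetero-Diels-Alder reaction of a diene with a heterodienophile.

In both the chloro member and the methyl member, the heterodienophile is formaldehyde, and the diene is a cyclohexadiene: a six-membered carbon ring with two conjugated double bonds and two methylene groups. Its double bonds are C5-C7 and C4-C9, linked through the single bond C9-C5, so C4 and C7 are the ends of the diene. Two bonds form: C4-C1 and C7-O3. C5-C7, C4-C9 and C1-O3 each drop to a single bond, and C9-C5 rises to a double bond. The one group that differs stands on C5: a chlorine atom in the chloro member, a methyl group in the methyl member. C5 takes part in neither new bond; it is directly bonded to C7, an atom of the new C7-O3 bond. Each product is bicyclic: C4 and C7 are bridgeheads joined by three two-atom bridges, namely C9 and C5 with their double bond, the two methylene groups, and C1 and O3.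

For either member a barrier is the height above the separated molecules; each structure is optimised at B3LYP-D3(BJ)/def2-SVP, and the harmonic frequencies are computed on it at the same level; which barrier is the lower is said only for gaps over 1.0 kcal/mol; every barrier below is computed at B3LYP-D3(BJ)/def2-SVP in the gas phase; 298.15 K and 1 atm, ideal gas, are the conditions of the free energies; from two separated molecules a barrier in free energy also counts the free motion that is lost when the two move as one at the saddle point, which the electronic energy leaves out. The chloro member comes to a barrier of 16.3 kcal/mol in electronic energy, the methyl member to one of 15.8 kcal/mol; at 0.5 kcal/mol apart the two are too close to call. For the chloro member the barrier in free energy is 30.6 kcal/mol, for the methyl member it is 29.5 kcal/mol; the gap is 1.1 kcal/mol, and the lower barrier is the methyl member's. Between electronic energy and free energy the two barriers move by +14.3 kcal/mol (the chloro member) and +13.7 kcal/mol (the methyl member); the gap, the methyl member's barrier less the chloro member's, goes from -0.5 kcal/mol to -1.1 kcal/mol: a move of 0.6 kcal/mol. Over 509 counted pairs, made of 516 reactions of this class, the same change of the kind of energy moves a barrier by 15.2 kcal/mol in the median and a pair's gap by 0.4 kcal/mol, sizes without sign; eight of ten gaps move by 0.7 kcal/mol or less; of the 357 pairs whose gap is called in electronic energy, the order is kept in free energy by 325, turned round by none and too close to call for 32; this pair is among those counted. When a further pair of the class is taken up, what the gap is in electronic energy serves as the estimate in free energy, and 0.7 kcal/mol is what eight of ten keep within; against a gap's 0.4 kcal/mol, a barrier's own median move is 15.2 kcal/mol: twice as much or more; what is counted is how the change of the kind of energy carries through a pair, not the error of the harmonic treatment. The gap of this pair moves by 0.6 kcal/mol, which lies within the 0.7 kcal/mol of eight in ten; in electronic energy the two are too close to call; in free energy the methyl member has the lower barrier.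

How often such an estimate holds was counted on some computed cases of the class; for further cases it may hold less often.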